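`Clc1ccc([N:6]=[N+:2]=[N-:1])cc1.C/[CH:3]=[CH:5]\C=O`

Two new bonds have to be made here, N6-C5 and N1-C3, and the reaction as drawn is `Clc1ccc([N:6]=[N+:2]=[N-:1])cc1.C/[CH:3]=[CH:5]\C=O>>C[C@@H:3]1[N:1]=[N:2][N:6](c2ccc(Cl)cc2)[C@@H:5]1C=O`. Nothing comes apart outright, yet two drawn bonds change: C5-C3 drops to a single bond, and N6-N2 drops to a single bond.

On the left stand two molecules. In the azide, N6 carries the chlorophenyl ring, N2 in the middle of the chain carries the formal plus charge, and N1 at the open end carries the formal minus charge. In the alkene, C3 carries the methyl group and C5 carries the carbonyl group of an aldehyde. On the right, N1, N2, N6, C5 and C3 form one ring of five atoms, with N1 joined to C3, N6 joined to C5 and a double bond between N1 and N2. The formal charges are gone from that ring. The step drawn here, read from left to right, is a 1,3-dipolar cycloaddition of an azide to an alkene.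

The atoms to watch along the path are N6 and C5, and N1 and C3. What follows is electronic energy at B3LYP-D3(BJ)/def2-SVP in the gas phase, with each barrier counted from the complex of the two partners, wherever nothing else is named. Charges are IAO charges and bond orders are Wiberg bond orders in the IAO basis.

How far apart do these two pairs of atoms stand at a point on the climb? Once 24% of the stretch of the path in which the bonds change lies behind, the electronic energy at B3LYP-D3(BJ)/def2-SVP in the gas phase has come to 15.6 kcal/mol above the complex of the two partners; N6-C5 measures 2.39 Å (bond order 0.12), N1-C3 measures 2.27 Å (0.18).

Where does the transition state lie? The transition state is reached at 45% of the stretch of the path in which the bonds change.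

How high does it stand? The climb comes out as a 19.5 kcal/mol barrier in electronic energy above the complex of the two partners at B3LYP-D3(BJ)/def2-SVP in the gas phase. Beside it stands a 23.7 kcal/mol barrier in electronic energy above the complex of the two partners at ωB97M-V/def2-TZVP//B3LYP-D3(BJ)/def2-SVP in the gas phase.

In the optimised structure of the transition state, the reacting atoms form a ring of five atoms, and the shape is s-trans: the carbonyl group on C5 has its oxygen on the side of its bond to C5 away from the double bond C5-C3.

How far have the bond changes come at the transition state? Judged by how far the bond changes have come at the transition state, 38% on average (under 40% early, over 60% late), the transition state is early; the per cent of the stretch says where it lies on the way, which is another measure. In the calculation, the path runs in one stage.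

How far apart do N6 and C5, and N1 and C3, stand on the other side of the transition state? Once 96% of the stretch of the path in which the bonds change lies behind, the electronic energy at B3LYP-D3(BJ)/def2-SVP in the gas phase has come to 4.8 kcal/mol below the complex of the two partners; N6-C5 measures 1.62 Å (bond order 0.86), N1-C3 measures 1.50 Å (0.95).

At 96% of that stretch the path is not yet at its end: the energy there lies 12.5 kcal/mol above the minimum at the product end of the path. The step comes out with a reaction energy of -17.3 kcal/mol in electronic energy between the minima at the two ends of the path at B3LYP-D3(BJ)/def2-SVP in the gas phase.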